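The bond that forms and the bond that breaks share a carbon, and we put them on the board first: `[Pd+:4]([c:2]1c(c(NC(C)C)nc(n1)N1CCN(C)CC1)OC)(<-[P:1](C1CCCCC1)(C1CCCCC1)C1CCCCC1)<-[OH:3][B-:5](O)(O)[c:6]1ccc(F)cc1>>[Pd:4](<-[OH:3][B:5](O)O)([c:2]1c(c(NC(C)C)nc(N2CCN(CC2)C)n1)OC)([c:6]1ccc(F)cc1)<-[P:1](C1CCCCC1)(C1CCCCC1)C1CCCCC1`

C6 leaves B5 for Pd4. The step is the transmetalation of an aryl boronate to palladium. On the left, Pd4 holds the pyrimidine ring through C2, and that ring carries a methoxy group, an isopropylamino group and a methylpiperazine ring. Pd4 carries tricyclohexylphosphine through P1. B5 carries the fluorophenyl ring through C6 along with its hydroxyl groups, and O3 links boron to Pd4. C6 already touches Pd4 at the start, though the drawing shows no bond between the two. The source of both geometries and energies is OrbMol v2, a neural network potential.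

The forecaster, seeing only the drawing, took Pd4 for a cationic centre whose open site was already filled by the ipso carbon C6, tied back through O3 in a compact ring of Pd4, O3, B5 and C6. That ring looked well organised, and the forecaster thought the step needed little reorganisation beyond shifting C6 from boron to palladium. The electron-rich borate and the strongly accepting cationic metal argued for an easy passage. Against that, the forecaster weighed the bulky phosphine, the electron-rich pyrimidinyl group at C2 and the pull of P1 on the site opposite, which all weakened the incoming bond, and settled on a moderate barrier rather than a vanishing one. At the saddle point the forecaster placed C6 already near its final distance from Pd4, as the first contact looked short, with the bond from C6 to B5 only partly stretched and B5 starting to flatten. The end form, with a full metal-carbon bond, a neutral boric acid held through O3 and the charge gone from palladium, looked clearly downhill, though the weakened O3 donor bond and two aryl groups side by side kept the forecaster from calling it hugely so.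

Now we turn to the computed path and start with the energies. The measure is gas-phase electronic energy, from the starting minimum. The path crosses an 11.8 kcal/mol barrier. The path began from one initial conformer. The guess for the barrier, 9.0 kcal/mol, ended up 2.8 kcal/mol too low. The second minimum sits 7.7 kcal/mol below the first. That leaves a barrier of 19.5 kcal/mol for the way back. The guess of -12.0 kcal/mol for the end minus the start came out 4.3 kcal/mol too low. The potential imitates ωB97M-V with def2-TZVPD.

We sketch the saddle point next, starting with the atoms around the metal. Around Pd4, C6 faces P1 and O3 faces C2 at the transition state. The angle P1-Pd4-C6 is 177° in the transition state and 172° in the form it reaches. At the saddle point Pd4-C6 measures 2.14 Å; it is 2.42 Å in the form it leaves and 2.06 Å in the form it reaches. On the forming bond at the saddle point the forecaster named 2.17 Å, which is 0.03 Å too long. C6-B5 is 1.65 Å in the form it leaves and 2.00 Å at the transition state. The forecast of 1.90 Å for the breaking bond at the transition state ended up 0.10 Å too short. The remaining bonds at palladium and boron go on the board beside these. In the form it leaves Pd4-P1 is 2.27 Å, at the transition state 2.32 Å, in the form it reaches 2.39 Å. Pd4-C2 reads 1.97 Å at the saddle point, against 1.96 Å in the form it leaves and 1.96 Å in the form it reaches. B5-O3 passes from 1.55 Å in the form it leaves to 1.48 Å at the transition state and to 1.40 Å in the form it reaches. No further arrangement of the groups round palladium was computed.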